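Read from the drawing, `CC[CH:4]=[C:7]=O.CCO[CH:9]=[CH2:6]>>CCO[C@H:9]1[C:7](=O)[C@H:4](CC)[CH2:6]1` puts an ethyl group on C4 and a doubly bonded oxygen on C7, and it puts an ethoxy group on C9, while C6 stands as a bare methylene end. In the reactant on the left, C4 carries one hydrogen beside its ethyl group and is doubly bonded to C7, and C7 carries no hydrogen. In the reactant on the right, C9 carries one hydrogen beside the ethoxy oxygen, and C6, doubly bonded to C9, carries two hydrogens and no other group. Of the four reacting carbons, then, C4 and C9 are the two with a substituent, and those substituents are an ethyl group and an ethoxy group. As drawn, from left to right, this step is a [2+2] cycloaddition of a ketene with an alkene to a cyclobutanone.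

Two bonds form. C4-C6 forms between the ethyl-bearing carbon of the ketene and the methylene end of the alkene. C7-C9 forms between the carbon that holds the ketene oxygen and the carbon that holds the ethoxy group. Each new bond thus links one carbon of the ketene to one carbon of the alkene. In the same step C4-C7 drops to a single bond, and C9-C6 drops to a single bond. Neither molecule loses an atom: the product holds every atom of both reactants.

The ring of the cyclobutanone runs from C9 to C7, on to C4, on to C6 and back to C9, four carbons in all. C7 is the carbonyl carbon of that ring and keeps its oxygen as a double bond. It is bonded to C4 and to C9, so the ethyl-bearing carbon and the ethoxy-bearing carbon both stand next to the carbonyl group. C6 is bonded to both of these carbons and remains a methylene group with its two hydrogens. C4 and C9 each keep one hydrogen, and both are drawn as stereocentres in the product.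

The drawing leaves open how much of each new bond is made at the saddle point, and a path followed from that point down to both ends addresses this.

At B3LYP-D3(BJ)/def2-SVP in the gas phase: electronic energies, counted from the complex of the two partners; a bond's progress is the share made of its change in Wiberg bond order between the path's two ends. The step has a barrier of 27.2 kcal/mol and a reaction energy of -19.5 kcal/mol. At the saddle point C4-C6 measures 2.50 Å (bond order 0.31) and C7-C9 measures 1.74 Å (bond order 0.60). 49%: so far, on the mean, the two forming bonds have come at the saddle point; over 53 steps of the class, computed alike, the median is 41%, and the middle eight tenths run from 26% to 49%: this step lies at the upper edge of that span. Halved at the median of their reaction energies, -28.4 kcal/mol, these steps show a median of 30% at the saddle points of the more downhill half and of 47% in the other half: in this class the bonds have come less far at the saddle points of the more downhill steps; this step is of the less downhill half. Its class beside two others computed alike, in the order of their median reaction energies; each gives that median and the median of how far the bonds have come at the saddle points: 165 steps of the kind a Curtius rearrangement: -47.7 kcal/mol, 35%; this step's own class, 53 steps: -28.4 kcal/mol, 41%; 74 steps of the kind a loss of dinitrogen from a 2,5-disubstituted tetrazole to a nitrile imine: +20.4 kcal/mol, 68%. Of every 100 steps of this step's class 0 have the bond in C4-C6's place further along at the saddle point, 100 the one in C7-C9's place, and in 0 the two are level or no call can be made; in this step C7-C9 is the further along. At the more reliable ωB97M-V/def2-TZVP the median reaction energy for the Curtius rearrangement would be about -56 kcal/mol in place of -47.7 kcal/mol.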